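Given `COC(=O)C[C:3]1=[CH:2][C@H:4]([B:9]2OCCO2)[CH:6]=[CH:5]1>>COC(=O)C[C:3]1=[CH:5][C@@H:6]([B:9]2OCCO2)[CH:4]=[CH:2]1`, how high is the barrier of this step, and what does its transition state look like?

The forecaster's first thought on seeing these structures was that the boron atom should keep its own five-membered ring throughout. You can follow the rest on the drawing, so let us read it slowly before any reasoning starts. The carbon ring has five members, running C3, C2, C4, C6, C5 and back to C3, which makes C4 and C6 neighbours. C3 carries a methylene arm that ends in the methyl ester. In the reactant, C4 carries B9 and one hydrogen, and the ring double bonds are C3-C2 and C6-C5. In the product, C6 carries B9, and the ring double bonds are C5-C3 and C4-C2. B9 itself stays in a ring of five atoms with two oxygens and two carbons. So B9-C4 breaks and B9-C6 forms, C3-C2 and C6-C5 drop to a single bond, and C4-C2 and C5-C3 rise to a double bond.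

The step drawn here, read from left to right, is a [1,5]-sigmatropic shift of a boryl group around a cyclopentadiene ring.

The two sides of this step are mirror images of one molecule, which a drawing without stereo marks does not show: the step is degenerate.

Now go back to the forecaster, who had only the structures to work from. The forecaster reasoned that the arm on C3 stood two bonds from both C4 and C6. It concluded that the two ends should have identical energy and that the transition state should be symmetric. It expected a central transition state, with B9 equidistant from C4 and C6. The forecaster pictured both partial boron-carbon bonds as stretched beyond a normal single bond at that point, with one length serving for both.

The height should depend, the forecaster argued, on how well the empty orbital on boron could accept electron density from the ring during the bridging. It reasoned that the two oxygen atoms would already feed lone-pair density into that orbital and would make the bridged geometry costlier. It also judged that the five-membered ring would hold the two carbons close and would keep that cost in check. Those are the expectations you should carry into the calculation.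

Let us take the geometry now and keep the height for the end. The path runs in one stage. Start with the bond that has to break: the optimised reactant has B9-C4 at 1.58 Å at the reactant end of the path. Next comes B9-C4 at 1.76 Å at the transition state. The forecast of 2.15 Å for B9-C4 proved 0.39 Å too long.

Now look at the new bond from its finished end, where the optimised product has B9-C6 at 1.59 Å at the product end of the path. Back on the saddle, the structure has B9-C6 at 1.78 Å at the transition state. The forecast of 2.15 Å for B9-C6 proved 0.37 Å too long. Set side by side, B9-C6 at the transition state, 1.78 Å, and B9-C4, 1.76 Å, are about the same.

Lengths are one measure, and the electrons give another. By bond order is meant the Wiberg bond order in the IAO basis, by charge the IAO charge, at B3LYP-D3(BJ)/def2-SVP. In those terms the transition state has B9-C6 with a bond order of 0.50 at the transition state and B9-C4 with a bond order of 0.53. The pair of ring bonds that the drawing turns from single to double has C4-C2 with a bond order of 1.29 and C5-C3 with a bond order of 1.41. The pair that the drawing turns from double to single has C6-C5 with a bond order of 1.31 and C3-C2 with a bond order of 1.43.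

Now compare the two ring carbons that trade the boron atom. The reactant end has C4 with a charge of -0.26 e at the reactant end of the path and C6 with a charge of -0.14 e. The transition state has C4 with a charge of -0.20 e at the transition state and C6 with a charge of -0.20 e.

How far has the change gone at that point? B9-C6 stands at 54% of its change in bond order, and B9-C4 stands at 44% of its change in bond order. The two forming and breaking bonds have made 49% of their change in bond order on average, and the calculation adds a synchronicity of 0.90 at the transition state. The blind forecast that the transition state would be central holds: this is a central transition state.

That leaves the question you asked about the height. What follows is electronic energy at M06-2X/def2-TZVP on geometries from B3LYP-D3(BJ)/def2-SVP in the gas phase, with each barrier counted from the reactant at its lowest located minimum, wherever nothing else is named. The climb to the transition state comes out as an 11.4 kcal/mol barrier above the reactant at its lowest located minimum, in electronic energy at M06-2X/def2-TZVP//B3LYP-D3(BJ)/def2-SVP in the gas phase. The blind forecast of 17.0 kcal/mol for the barrier in electronic energy above the reactant at its lowest located minimum at M06-2X/def2-TZVP//B3LYP-D3(BJ)/def2-SVP in the gas phase proved 5.6 kcal/mol too high.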